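Question: which bonds change in the step `[CH2:8]1[C@:5](c2ccc(cc2)C(F)(F)F)(C[C@H]2N(CCCC2)C1)[O:4][C:9](=[O:6])C>>[C:9](=[O:4])([OH:6])C.FC(F)(F)c1ccc(cc1)[C:5]1=[CH:8]CN2CCCC[C@H]2C1`, and what does its transition state look like?

Answer: C5 carries four groups: the acetate oxygen O4, a phenyl ring with a trifluoromethyl group at its para position, the ring carbon C8 and a ring methylene. C8 is a ring methylene itself, and H8 is one of its two hydrogens. Its other neighbour is a methylene bonded to the ring nitrogen. O4 is bonded to C9, which also carries the double-bonded O6 and a methyl group. The atoms O6, C9, O4, C5, C8 and H8 form an unbroken chain in the reactant.

The reaction is a loss of acetic acid from an acetate.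

Comparing the two sides, O4-C5 breaks, C8-H8 breaks and O6-H8 forms. C5-C8 rises to a double bond, C9-O4 rises to a double bond and C9-O6 becomes single. The trifluoromethyl group, the phenyl ring and the ring nitrogen carry no drawn change.

GFN2-xTB supplied the Wiberg bond orders. Three questions are open. How long are the breaking and forming bonds at the saddle point? How far has each bond changed there? How large is the barrier?

The transition state shows lengths of 1.41 Å for O6-H8 and 2.16 Å for O4-C5 and 1.25 Å for C8-H8 at the saddle. For comparison, the reactant has O4-C5 of length 1.46 Å at the path's start and a C8-H8 distance of 1.09 Å at the reactant end of the path. The acetic acid of the products has O6-H8 at 0.98 Å at the path's end.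

Turning to the bond orders at the saddle point, the three bonds drawn as forming or breaking carry an O6-H8 bond order of 0.28 at the saddle, an O4-C5 bond order of 0.21 and a C8-H8 bond order of 0.53. In the acetate unit the same structure has a C9-O6 bond order of 1.41 and a C9-O4 bond order of 1.50, and the ring bond between the two reacting carbons has a C5-C8 bond order of 1.31.

That leaves the energy. Values are gas-phase electronic energy, counted from the minimum on the reactant side. Both geometries and energies were obtained with OrbMol v2, a neural network potential. The potential imitates ωB97M-V/def2-TZVPD. A small network taught on like steps at the potential's target DFT level corrected the electronic energies. The computation yields a 46.8 kcal/mol barrier for this step. The balance of the step is an 8.1 kcal/mol reaction energy between the two end minima, where the products remain together as one complex. The barrier is that of one initial conformer. Zero-point energy is left out of the electronic energies, while a hydrogen moves in this step.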